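In the ether `[CH2:6]=[CH:12][CH2:4][O:1][c:13]1[cH:10][cH:3][c:9](-c2ccco2)[cH:7][cH:11]1` the oxygen O1 joins the benzene ring at C13 to an allyl chain through the methylene carbon C4, and the chain ends in the alkene carbon C6. C10 is a ring carbon next to C13 and carries a hydrogen, while the furan ring stands on C9, opposite C13 across the benzene ring. The reaction as drawn is `c1coc(-[c:9]2[cH:3][cH:10][c:13]([O:1][CH2:4][CH:12]=[CH2:6])[cH:11][cH:7]2)c1>>c1coc([C:9]2=[CH:3][C@@H:10]([CH2:6][CH:12]=[CH2:4])[C:13](=[O:1])[CH:11]=[CH:7]2)c1`. As drawn, from left to right, this step is a Claisen-type [3,3]-sigmatropic rearrangement of an allyl vinyl or allyl aryl ether, sulfide or amine. Read from the two sides, C10-C6 forms and O1-C4 breaks in the same step. C13-O1 and C4-C12 rise to double bonds, and C12-C6 drops to a single bond. In the ring, C3-C9 and C7-C11 rise to double bonds. C10 keeps its hydrogen, so the product is a cyclohexadienone with C13 as its carbonyl carbon and the furan ring still on C9. The atoms O1, C13, C10, C6, C12 and C4 form the six-membered ring of the transition state, which has the chair shape.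

The forecaster reasoned that a strong carbon-oxygen single bond must break. It argued that the sextet of the benzene ring must be given up as the new carbon-carbon bond forms. The forecaster thought that the cyclic transition state and the carbonyl forming at C13 would keep the climb in bounds. The furan ring should help the transition state slightly through extended delocalisation. The forecaster judged that the lost sextet would cost a great deal in the product. It reasoned that the carbonyl and the new carbon-carbon bond would repay part of that cost. Conjugation of the dienone with the furan ring should lower its energy somewhat. The forecaster concluded that the product would lie above the reactant.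

What follows is electronic energy at ωB97M-V/def2-TZVP on geometries from B3LYP-D3(BJ)/def2-SVP in the gas phase, with each barrier counted from the reactant at its lowest located minimum, wherever nothing else is named. The calculation gives a barrier of 40.2 kcal/mol in electronic energy above the reactant at its lowest located minimum at ωB97M-V/def2-TZVP//B3LYP-D3(BJ)/def2-SVP in the gas phase. For the climb to the saddle point, the blind forecast of 32.0 kcal/mol for the barrier in electronic energy above the reactant at its lowest located minimum at ωB97M-V/def2-TZVP//B3LYP-D3(BJ)/def2-SVP in the gas phase came out 8.2 kcal/mol too low. Next in the series comes a barrier of 38.7 kcal/mol in electronic energy with zero-point energy above the reactant at its lowest located minimum at ωB97M-V/def2-TZVP//B3LYP-D3(BJ)/def2-SVP in the gas phase. The enthalpy of activation is the heat content of the saddle point minus that of the reactant, with zero-point and thermal vibrational energy included. On that scale the step has a barrier of 38.4 kcal/mol in enthalpy above the reactant at its lowest located minimum at ωB97M-V/def2-TZVP//B3LYP-D3(BJ)/def2-SVP in the gas phase. Free energy brings a barrier of 39.8 kcal/mol in free energy (harmonic, 1 atm) above the reactant at its lowest located minimum at ωB97M-V/def2-TZVP//B3LYP-D3(BJ)/def2-SVP in the gas phase. The treatment of the low modes brings a barrier of 39.3 kcal/mol in free energy (low modes after Grimme, 1 atm) above the reactant at its lowest located minimum at ωB97M-V/def2-TZVP//B3LYP-D3(BJ)/def2-SVP in the gas phase. The other standard state brings a barrier of 39.8 kcal/mol in free energy (harmonic, 1 M) above the reactant at its lowest located minimum at ωB97M-V/def2-TZVP//B3LYP-D3(BJ)/def2-SVP in the gas phase and a barrier of 39.3 kcal/mol in free energy (low modes after Grimme, 1 M) above the reactant at its lowest located minimum at ωB97M-V/def2-TZVP//B3LYP-D3(BJ)/def2-SVP in the gas phase.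

The starting point of the count is a choice as well. The reactant end of the path is a starting point of its own, and there the count gives a barrier of 39.5 kcal/mol in electronic energy above the minimum at the reactant end of the path at ωB97M-V/def2-TZVP//B3LYP-D3(BJ)/def2-SVP in the gas phase.

The step leads to the cyclohexadienone `C=CC[C@@H]1C=C(c2ccco2)C=CC1=O`. The calculation has a 9.2 kcal/mol reaction energy in electronic energy between the reactant and the product, each at its lowest located minimum at ωB97M-V/def2-TZVP//B3LYP-D3(BJ)/def2-SVP in the gas phase. The blind forecast of 4.0 kcal/mol for the reaction energy in electronic energy between the reactant and the product, each at its lowest located minimum at ωB97M-V/def2-TZVP//B3LYP-D3(BJ)/def2-SVP in the gas phase came out 5.2 kcal/mol too low. The path itself has a 10.3 kcal/mol reaction energy in electronic energy between the minima at the two ends of the path at ωB97M-V/def2-TZVP//B3LYP-D3(BJ)/def2-SVP in the gas phase. The same path also has a 12.1 kcal/mol reaction energy in electronic energy between the minima at the two ends of the path at B3LYP-D3(BJ)/def2-SVP in the gas phase.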